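In `[CH2:7]=[S+:6][O-:3].CC[C:5]#[C:9]C(=O)OC>>CC[C:5]1=[C:9](C(=O)OC)[CH2:7][S:6][O:3]1` the bonds to be made are C7-C9 and O3-C5, and the two multiple bonds drawn there that have to change are C7-S6 and C9-C5. The step drawn here, read from left to right, is a 1,3-dipolar cycloaddition of a sulfine (a thiocarbonyl oxide) to an alkyne.

The sulfine is a chain of three heavy atoms. C7 is a methylene carbon with two hydrogens and a double bond to S6; S6 carries a formal positive charge and is singly bonded to O3, which carries a formal negative charge. The two charges cancel, and the molecule is neutral overall. The alkyne is internal: neither C5 nor C9 bears a hydrogen. C5 carries an ethyl group, and C9 carries a methyl ester group, attached through its carbonyl carbon. Both substituents stand unchanged on the two sides of the arrow.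

The drawing fixes which end of the sulfine meets which end of the alkyne. The methylene carbon C7 binds C9, the alkyne carbon with the ester group, and the oxygen O3 binds C5, the alkyne carbon with the ethyl group. C7-S6 drops to a single bond, and the triple bond C9-C5 becomes a double bond. What is new in the product is a five-membered ring of one sulfur, one oxygen and three carbons. C5 now bears O3 as well as its ethyl group, C9 bears C7 as well as its ester group, and S6 and O3 are drawn uncharged.

Gas phase, electronic energies, barriers from the separated molecules; the geometries come from B3LYP-D3(BJ)/def2-SVP. Between B3LYP/def2-SVP and B3LYP-D3(BJ)/def2-SVP this step's barrier moves by -7.4 kcal/mol: from 15.6 kcal/mol to 8.2 kcal/mol. The 511 steps of its class computed alike show -8.9 kcal/mol in the median for that change, eight of ten between -10.6 kcal/mol and -6.8 kcal/mol: this step lies inside that span. Add the class's median to a barrier at B3LYP/def2-SVP: in eight of ten or more of these steps the sum lay within 2.1 kcal/mol of the barrier at B3LYP-D3(BJ)/def2-SVP; on a next step of the class allow for as much. For this step the sum is 6.7 kcal/mol and the barrier at B3LYP-D3(BJ)/def2-SVP 8.2 kcal/mol: 1.5 kcal/mol apart, within the allowance. Oxidised sulfur needs a larger basis than def2-SVP. On the same geometries the more reliable ωB97M-V/def2-TZVP gives this step a barrier of 18.0 kcal/mol.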